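`COc1ccc([C:3]2=[C:6](C)[CH2:7][S@:2](=O)[O:5][CH2:1]2)cc1`

A para-methoxyphenyl group sits on C3 and a methyl group on C6 of the reactant `COc1ccc([C:3]2=[C:6](C)[CH2:7][S@:2](=O)[O:5][CH2:1]2)cc1`, and these two carbons carry the double bond of the ring. The reaction as drawn is `COc1ccc([C:3]2=[C:6](C)[CH2:7][S@:2](=O)[O:5][CH2:1]2)cc1>>COc1ccc([C:3]([C:6](C)=[CH2:7])=[CH2:1])cc1.O=[S:2]=[O:5]`. As drawn, from left to right, this step is a retro-hetero-Diels-Alder loss of sulfur dioxide from a sultine to a diene. The ring of the sultine has six members: C3, C6, C7, S2, O5 and C1. C7 is a methylene carbon between C6 and S2, and C1 is a methylene carbon between C3 and O5. The sulfur atom S2 is a stereocentre as drawn; it is bonded to C7 and to the ring oxygen O5, and it carries a further oxygen outside the ring through a double bond. Two bonds break, C7-S2 and C1-O5, and the ring opens at both of them. The sulfur atom and its two oxygens form `O=[S:2]=[O:5]`, in which O5-S2 rises to a double bond and S2 bears two doubly bonded oxygens and no carbon. In the carbon chain, C3-C1 and C7-C6 each rise to a double bond, while C6-C3 drops to a single bond. The open-chain diene `[CH2:7]=[C:6](C)[C:3](=[CH2:1])c1ccc(OC)cc1` has C1 and C7 as its two terminal methylene carbons, each now bearing a double bond in place of its bond to a heteroatom. The two barriers told here count from the reactant at its lowest located minimum; in this class one molecule passes through the saddle point; all at B3LYP-D3(BJ)/def2-SVP in the gas phase, the geometries and harmonic frequencies too. A barrier with zero-point energy is the electronic barrier plus the change in the energy that vibrations retain at absolute zero. -1.6 kcal/mol: that is the correction of this step, whose barrier is 18.0 kcal/mol in electronic energy and 16.4 kcal/mol with zero-point energy. 324 steps of the class are counted: their median correction is -1.7 kcal/mol, and four of five run from -1.9 kcal/mol to -1.5 kcal/mol; this step's correction lies inside that range. With 1.7 kcal/mol taken off, the electronic barrier met the barrier with zero-point energy within 0.2 kcal/mol in at least four of five counted steps; the same serves for a further step of the class. On this step the rule predicts 16.3 kcal/mol, the calculation finds 16.4 kcal/mol, 0.1 kcal/mol away, inside the margin.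

How often such an estimate holds was counted on some computed cases of the class; for further cases it may hold less often.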